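`O[C@@H:8]([CH2:7][CH:1]=[CH2:2])[CH:9]=[CH2:3]>>O/[CH:8]=[CH:9]\[CH2:3][CH2:2][CH:1]=[CH2:7]`

`F[C@@H:8]([CH2:7][CH:1]=[CH2:2])[CH:9]=[CH2:3]>>F/[CH:8]=[CH:9]\[CH2:3][CH2:2][CH:1]=[CH2:7]`

Each of the two reactions drawn here, read from left to right, is a Cope rearrangement.

The single change between the two structures is the group on C8: the hydroxy member carries a hydroxy group there, the fluoro member a fluoro group. All else in the two reactants is alike. Each is an open chain of six carbons, running C2, C1, C7, C8, C9, C3, with a double bond at either end, C2-C1 and C9-C3. In both members one bond forms, C2-C3, and one breaks, C7-C8. C2-C1 and C9-C3 each drop to a single bond, while C1-C7 and C8-C9 each rise to a double bond. C8 is an atom that loses a bond, and the changed group sits directly on it, at one end of the bond that breaks. Each product is again an open chain of six carbons, now running C7, C1, C2, C3, C9, C8. It ends at one side in the double bond C1-C7 and at the other in the double bond C8-C9, with the changed group on C8.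

Each structure is the one optimised at B3LYP-D3(BJ)/def2-SVP, whatever the level of its energy; two barriers that lie 1.0 kcal/mol or less apart count as too close to call; the zero of both barriers is the reactant at its lowest located minimum; electronic energy and the gas phase hold for every barrier here.

At M06-2X/def2-TZVP the barrier is 35.4 kcal/mol for the hydroxy member and 36.7 kcal/mol for the fluoro member; the hydroxy member's is the lower by 1.3 kcal/mol.

At ωB97M-V/def2-TZVP one finds a barrier of 37.6 kcal/mol for the hydroxy member and of 38.9 kcal/mol for the fluoro member; the hydroxy member's is the lower by 1.3 kcal/mol.

The barriers move by +2.2 kcal/mol for the hydroxy member and by +2.2 kcal/mol for the fluoro member between M06-2X/def2-TZVP and ωB97M-V/def2-TZVP: taken as the fluoro member's barrier less the hydroxy member's, the gap is +1.3 kcal/mol before the change and after, no move to the tenth.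

Taking the counted pairs of the class together, 249 pairs of 192 reactions, the same change of level moves a barrier by 2.4 kcal/mol in the median and a pair's gap by 0.3 kcal/mol, sizes without sign; eight of ten gaps move by 0.5 kcal/mol or less; counted over the 147 pairs whose gap is called at M06-2X/def2-TZVP: the same order at ωB97M-V/def2-TZVP in 133, the other order in none, too close to call in 14; this pair is among those counted.

With a further pair of the class in view, the estimate of the gap at ωB97M-V/def2-TZVP is the gap at M06-2X/def2-TZVP, to within 0.5 kcal/mol in eight cases of ten; a single barrier is another matter: its median move, 2.4 kcal/mol, is at least twice the gap's, 0.3 kcal/mol; these numbers are on the change of level alone, not on how true either level is.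

This pair's gap moves by 0.0 kcal/mol, within the 0.5 kcal/mol that eight of ten keep; and the order stands: the lower barrier is the hydroxy member's at M06-2X/def2-TZVP and at ωB97M-V/def2-TZVP.

How often such an estimate holds was counted on some computed cases of the class; for further cases it may hold less often.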